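`Cl[C:4]1=[CH:3]CC[CH:8]=[CH:7]1.O=C(C(F)(F)F)[CH:5]=[CH2:6]`

Both reactions start from the same chlorinated diene, `Cl[C:4]1=[CH:3]CC[CH:8]=[CH:7]1`, in which C4 carries the chlorine and C3 and C8 are the two diene ends. The partner has a double bond, C5-C6, with a carbonyl group on C5: it is `O=C(C(F)(F)F)[CH:5]=[CH2:6]` in the trifluoroacetyl member and `O=C[CH:5]=[CH2:6]` in the formyl member. The trifluoroacetyl reaction as drawn is `Cl[C:4]1=[CH:3]CC[CH:8]=[CH:7]1.O=C(C(F)(F)F)[CH:5]=[CH2:6]>>O=C(C(F)(F)F)[C@H:5]1[C@H:3]2CC[C@H:8]([CH:7]=[C:4]2Cl)[CH2:6]1`. Two bonds form, C3-C5 and C8-C6. In the same step C5-C6, C3-C4 and C7-C8 each drop to a single bond, and C4-C7 rises to a double bond. The chlorine on C4 stands next to C3, an atom that gains a bond, and it is common to both members. The one change lies in the group on C5, which is also an atom that gains a bond: the carbonyl carbon attached to C5 bears a trifluoromethyl group in one member and a hydrogen in the other.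

The forecaster reasoned that the three fluorines would withdraw electron density and make the carbonyl carbon much more electrophilic than that of an aldehyde. The forecaster expected this pull to be relayed into C5-C6 and to make the alkene a better acceptor. It reasoned that a lowered empty orbital on the dienophile would overlap better with the filled orbital of the diene. The forecaster expected the trifluoroacetyl member to have the lower barrier, and it guessed a size for the gap.

For the energies that now come in, unless the sentence names something else, read every energy as electronic energy at ωB97M-V/def2-TZVP on geometries from B3LYP-D3(BJ)/def2-SVP in the gas phase and every barrier as measured from the separated molecules. On the direction of the effect, the blind forecast that the trifluoroacetyl member would have the lower barrier holds: the barrier in electronic energy above the separated molecules at ωB97M-V/def2-TZVP//B3LYP-D3(BJ)/def2-SVP in the gas phase for the formyl member, 18.3 kcal/mol, is higher than that for the trifluoroacetyl member, 15.1 kcal/mol. The blind forecast of 3.0 kcal/mol for the gap by which the trifluoroacetyl member would lie below the other, both barriers taken in electronic energy above the separated molecules at ωB97M-V/def2-TZVP//B3LYP-D3(BJ)/def2-SVP in the gas phase, came out 0.2 kcal/mol too small, which counts as a hit. In the calculation, the barrier in electronic energy above the separated molecules at ωB97M-V/def2-TZVP//B3LYP-D3(BJ)/def2-SVP in the gas phase of the trifluoroacetyl member lies 3.2 kcal/mol below that of the formyl member.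

The transition state of the trifluoroacetyl member is exo and s-cis, with the reacting atoms in a ring of six atoms. That of the formyl member is exo and s-cis, with a ring of six atoms. For what follows, charges are IAO charges and bond orders are Wiberg bond orders in the IAO basis, at B3LYP-D3(BJ)/def2-SVP. The changed group stands on C5. The bonds to ask about next are C3-C5, at that atom, and C8-C6, at the other end of the partner. At the transition state of the trifluoroacetyl member, C8-C6 is further along than C3-C5, and C8-C6 is further along than C3-C5 at the transition state of the formyl member. Along the reaction path, the transition state is early in both members. The two members are about the same in the mean share of their change in bond order that the two forming bonds have made, the charge on C3, the charge on C8, the charge on C5, the charge on C6 and the synchronicity, all at the transition state.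

Where the step ends, the reaction energy in electronic energy between the separate, relaxed molecules of the two sides at ωB97M-V/def2-TZVP//B3LYP-D3(BJ)/def2-SVP in the gas phase for the trifluoroacetyl member, -39.5 kcal/mol, is lower than that for the formyl member, -38.0 kcal/mol. The level of the geometries offers one more view of the two barriers. The barrier in electronic energy above the separated molecules at B3LYP-D3(BJ)/def2-SVP in the gas phase for the trifluoroacetyl member, 6.3 kcal/mol, is lower than that for the formyl member, 10.0 kcal/mol.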